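In `Cl[C:4]1=[CH:1]C[CH:8]=[CH:9]1` a chlorine sits on C4, which is bonded to C1 and C9, and C1 and C8 are the two ring carbons bonded to the ring's methylene. In `COC(=O)[C:3](SC)=[CH2:7]` C3 carries a methoxycarbonyl group and a methylthio group, while C7 is a bare methylene end. The step as drawn is `Cl[C:4]1=[CH:1]C[CH:8]=[CH:9]1.COC(=O)[C:3](SC)=[CH2:7]>>COC(=O)[C@:3]1(SC)[C@H:1]2C[C@H:8]([CH:9]=[C:4]2Cl)[CH2:7]1`.

Which bonds change? The new bonds are C1-C3 and C8-C7. C3-C7 drops to a single bond, C1-C4 drops to a single bond, and C9-C8 drops to a single bond. C4-C9 rises to a double bond, and the chlorine stays on C4.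

As drawn, from left to right, this step is a Diels-Alder reaction.

Where were the structures found? The saddle point and the minima on both sides were optimised at B3LYP-D3(BJ)/def2-SVP. At the saddle point the reacting atoms form a ring of six atoms, and the transition state is endo, with the ester carbonyl group s-cis to the C3-C7 double bond. Every other level below is a single point on those structures.

How high is the barrier, and what is the reaction energy? Energies are given in electronic energy at B3LYP-D3(BJ)/def2-SVP in the gas phase and a barrier is counted from the separated molecules, unless something else is named. The calculation gives a barrier of 4.2 kcal/mol in electronic energy above the separated molecules at B3LYP-D3(BJ)/def2-SVP in the gas phase. For the whole step it finds a -31.2 kcal/mol reaction energy in electronic energy between the separate, relaxed molecules of the two sides at B3LYP-D3(BJ)/def2-SVP in the gas phase.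

What stands at B3LYP/def2-SVP? The step has a barrier of 17.0 kcal/mol in electronic energy above the separated molecules at B3LYP/def2-SVP//B3LYP-D3(BJ)/def2-SVP in the gas phase, and with it a -18.4 kcal/mol reaction energy in electronic energy between the separate, relaxed molecules of the two sides at B3LYP/def2-SVP//B3LYP-D3(BJ)/def2-SVP in the gas phase. As for the shift, in electronic energy in the gas phase, the change from B3LYP-D3(BJ)/def2-SVP to B3LYP/def2-SVP//B3LYP-D3(BJ)/def2-SVP raises the barrier, counted from the separated molecules, by 12.8 kcal/mol.

And with the basis set of B3LYP/6-31G(d)? Here the calculation arrives at a barrier of 17.8 kcal/mol in electronic energy above the separated molecules at B3LYP/6-31G(d)//B3LYP-D3(BJ)/def2-SVP in the gas phase, along with a -17.3 kcal/mol reaction energy in electronic energy between the separate, relaxed molecules of the two sides at B3LYP/6-31G(d)//B3LYP-D3(BJ)/def2-SVP in the gas phase. In this case, in electronic energy in the gas phase, the change from B3LYP-D3(BJ)/def2-SVP to B3LYP/6-31G(d)//B3LYP-D3(BJ)/def2-SVP raises the barrier, counted from the separated molecules, by 13.6 kcal/mol.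

What does PBE0-D3(BJ)/def2-TZVP say of the step? Its answer is a barrier of 6.5 kcal/mol in electronic energy above the separated molecules at PBE0-D3(BJ)/def2-TZVP//B3LYP-D3(BJ)/def2-SVP in the gas phase, alongside a -33.3 kcal/mol reaction energy in electronic energy between the separate, relaxed molecules of the two sides at PBE0-D3(BJ)/def2-TZVP//B3LYP-D3(BJ)/def2-SVP in the gas phase. For this pair, in electronic energy in the gas phase, the change from B3LYP-D3(BJ)/def2-SVP to PBE0-D3(BJ)/def2-TZVP//B3LYP-D3(BJ)/def2-SVP raises the barrier, counted from the separated molecules, by 2.3 kcal/mol.

The next name is M06-2X/def2-TZVP. The step then shows a barrier of 12.3 kcal/mol in electronic energy above the separated molecules at M06-2X/def2-TZVP//B3LYP-D3(BJ)/def2-SVP in the gas phase, and also a -28.0 kcal/mol reaction energy in electronic energy between the separate, relaxed molecules of the two sides at M06-2X/def2-TZVP//B3LYP-D3(BJ)/def2-SVP in the gas phase. Again as a shift, in electronic energy in the gas phase, the change from B3LYP-D3(BJ)/def2-SVP to M06-2X/def2-TZVP//B3LYP-D3(BJ)/def2-SVP raises the barrier, counted from the separated molecules, by 8.1 kcal/mol.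

What remains is ωB97X-D/6-311+G(d,p). The calculation reports a barrier of 11.9 kcal/mol in electronic energy above the separated molecules at ωB97X-D/6-311+G(d,p)//B3LYP-D3(BJ)/def2-SVP in the gas phase, together with a -31.5 kcal/mol reaction energy in electronic energy between the separate, relaxed molecules of the two sides at ωB97X-D/6-311+G(d,p)//B3LYP-D3(BJ)/def2-SVP in the gas phase. For this last level, in electronic energy in the gas phase, the change from B3LYP-D3(BJ)/def2-SVP to ωB97X-D/6-311+G(d,p)//B3LYP-D3(BJ)/def2-SVP raises the barrier, counted from the separated molecules, by 7.7 kcal/mol.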